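A: The forecaster's first glance fell on this drawing: `n1c2c(c([N+]([O-])=O)c(Cl)[c:9](c2)[Cl:3])nc(c1S(C)(=O)=O)NC(C)C.[n-:2]1cccc1>>c1[n:2](-[c:9]2c(c(c3nc(c(nc3c2)S(C)(=O)=O)NC(C)C)[N+]([O-])=O)Cl)ccc1.[Cl-:3]`. The forecaster thought at once that the ring around C9 was very poor in electrons.

B: The step is an attack of an anion on an aromatic carbon that bears a halogen. Where would the incoming charge go?

A: The forecaster reasoned that the nitro group sat meta to C9 and could help only through induction. It expected the charge to reach the two ortho carbons and the para ring-fusion carbon, and it expected the charge to continue through the other ring onto the far ring nitrogen.

B: Would the groups on that other ring matter?

A: The methylsulfonyl group should stabilise this charge, and the isopropylamino group should offset that somewhat.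

B: And the two partners themselves?

A: The forecaster judged pyrrolide a fairly weak nucleophile and chloride a decent leaving group. It reasoned that the adduct at C9 would not be strongly stabilised, since the best acceptor would not be conjugated with that site.

B: What would that mean for the height of the barrier?

A: The forecaster reasoned that the binding of the two partners to each other would count against the climb, and that the electron poverty of the ring should keep the barrier in check.

B: And the look of the transition state?

A: The forecaster pictured a single, nearly concerted transition state. It expected a largely formed but long C9-N2, and C9-Cl3 should be noticeably stretched beyond its normal length. The forecaster reasoned that carbon would pyramidalise and that charge would begin to shift onto chlorine.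

B: Now to the calculation.

A: OrbMol v2 (a neural network potential) yielded both geometries and energies. Gas-phase electronic energy is meant, counted from the two partners' complex.

B: How high is the climb?

A: The step needs a barrier of 24.2 kcal/mol. The blind guess of 17.0 kcal/mol for the barrier lay 7.2 kcal/mol too low. The barrier counts from one arrangement and conformer of the partners, and a lower one may exist.

B: And the energy of the whole step?

A: Overall this step has a reaction energy of -29.3 kcal/mol, between the two end minima, where the products lie together as one complex.

B: What do the partners look like at the saddle point?

A: Charges and Wiberg bond orders are from GFN2-xTB. The substrate has taken up electron density at the transition state, and the pyrrolide has given up electron density at the saddle point. The saddle point has a bond order of 0.37 for C9-N2 in the transition structure and a bond order of 0.95 for C9-Cl3.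

B: And the lengths of those two bonds?

A: The optimised structures have C9-N2 measuring 1.41 Å in the path's last minimum and C9-N2 at 2.03 Å at the saddle. The guess of 1.85 Å for C9-N2 proved 0.18 Å too short. On the chlorine side come C9-Cl3 at 1.73 Å at the start of the path and C9-Cl3 at 1.76 Å in the transition structure. The forecast of 2.05 Å for C9-Cl3 came out 0.29 Å too long. The potential was trained to match ωB97M-V/def2-TZVPD. The energy of the saddle point was lowered by three tenths of a kcal/mol, to agree with DFT on similar steps.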